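In `N#CC[N:2]=[N+:5]=[N-:6].N#C[C:7](C#N)=[CH2:9]>>N#CC[N:2]1[N:5]=[N:6][CH2:9][C:7]1(C#N)C#N`, N2 of the azide bears a cyanomethyl group, a methylene carbon that in turn carries a cyano group. On the alkene, C7 bears two cyano groups, and C9, at the other end of the double bond, bears two hydrogens. The azide is an open chain of three nitrogen atoms, N2, N5 and N6, drawn with a formal positive charge on N5 and a formal negative charge on N6; N6 is the terminal atom and carries no substituent. The two molecules join at both ends of these units: N2-C7 forms between the substituted nitrogen and the cyano-bearing carbon, and N6-C9 forms between the terminal nitrogen and the methylene carbon, two new bonds in the same step. The C7-C9 double bond drops to a single bond, N2-N5 drops to a single bond, and no bond breaks outright. The new ring holds five atoms, N2, N5, N6, C9 and C7; C7 now bears N2 beside its two cyano groups, C9 bears N6 beside its two hydrogens, and the formal charges of the azide are gone.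

Of this reaction's class 31 reactions are computed by us and summarised on a card (the numbers of one class's reactions, counted together); each is, as drawn, a 1,3-dipolar cycloaddition of an azide to an alkene; these reactions all pair an azide with 1,1-dicyanoethene or a 1,1-disubstituted alkene; where a reaction has more than one path, the card counts the one that bonds the substituted carbon of the alkene to the substituted nitrogen of the azide. Measured from the separated molecules, every barrier here is an electronic energy at ωB97M-V/def2-TZVP//B3LYP-D3(BJ)/def2-SVP in the gas phase. Eight of ten barriers of the card lie between 16.0 kcal/mol and 20.4 kcal/mol; the median is 17.8 kcal/mol. The card's test on itself: each member is left out in turn and given the median of the others; the mean absolute error is 1.3 kcal/mol, and 77% of the estimates lie within two kcal/mol. Left out in its turn, this reaction is given 17.7 kcal/mol. This reaction's calculated barrier is 19.4 kcal/mol. Against the card's middle eight tenths this barrier lies inside the span. At 1.7 kcal/mol too low, the estimate's miss is larger than the card's mean error of 1.3 kcal/mol. At the saddle point, N2-C7: between 2.17 Å and 2.32 Å in eight of ten of the card's reactions, 2.20 Å by the card's estimate, 2.23 Å in the calculation; N6-C9: between 1.88 Å and 2.10 Å in eight of ten of the card's reactions, 2.02 Å by the card's estimate, 1.89 Å in the calculation. N2-C7 is the longer of the two forming bonds in the card's estimate and in the calculation alike.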